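`CC[C:1]#[CH:4].Cl[B:5](Cl)[Cl:9]`

On the left, C1 of the terminal alkyne `[CH:4]#[C:1]CC` bears an ethyl group and C4 bears a hydrogen atom, while B5 of boron trichloride, `Cl[B:5](Cl)[Cl:9]`, bears three chlorine atoms, Cl9 among them. The step as drawn is `CC[C:1]#[CH:4].Cl[B:5](Cl)[Cl:9]>>CC/[C:1](=[CH:4]/[B:5](Cl)Cl)[Cl:9]`. The step drawn here, read from left to right, is a haloboration of an alkyne, boron and the halogen adding to one side over four centres. The right side is a single molecule, `CC/[C:1]([Cl:9])=[CH:4]/[B:5](Cl)Cl`, an alkenyl dichloroborane. Two bonds are new on that side: C4-B5 joins the terminal carbon to boron, and C1-Cl9 joins the internal alkyne carbon to the chlorine atom taken from boron. One bond is gone, B5-Cl9. C4-C1, a triple bond on the left, is drawn as a double bond on the right. That double bond has a defined geometry in the drawing: the ethyl group on C1 and B5 on C4 stand trans across it. Cl9 and B5 stand cis across it, and the hydrogen atom on C4 stands cis to the ethyl group. Geometries, harmonic frequencies and energies are all computed at B3LYP-D3(BJ)/def2-SVP in the gas phase; a reaction energy here is the product side's energy less the reactant side's, taken between the separate, relaxed molecules of the two sides; throughout this class two molecules become one; 298.15 K, every species an ideal gas at 1 atm; the entropy term means minus the temperature times the entropy of the product side less that of the reactant side, so lost entropy shows as a plus. This step's reaction energy is -23.6 kcal/mol in electronic energy and -10.0 kcal/mol in free energy: a correction of +13.6 kcal/mol. The entropy term alone comes to +11.1 kcal/mol: the product is one molecule where two moved and turned freely, and that motion is now vibration; zero-point energy and thermal enthalpy make up the other +2.5 kcal/mol of the correction. Across all classes, over 30,148 computed steps in which two molecules become one (none larger than 28 non-hydrogen atoms), the corrections centre on a median of +18.1 kcal/mol, with four in five between +16.0 kcal/mol and +19.8 kcal/mol; for a step whose class is not counted, that gives the rule by the count of molecules: electronic reaction energy plus 18.1 kcal/mol, margin 2.1 kcal/mol. The margin is too narrow for some kinds of joining, though, whose correction is only about 15 kcal/mol. Among 87 counted steps of this class the median correction is +13.9 kcal/mol; +12.8 kcal/mol to +15.1 kcal/mol holds four in five; this step lies inside that range. The class's own rule puts the reaction energy in free energy of a further step of the class at its electronic reaction energy plus 13.9 kcal/mol, margin 1.2 kcal/mol, that range's farthest reach from its median, which covers at least four in five of the counted steps; neither margin says how accurate a reaction energy is at this level: each measures the spread of the correction. The rule by the count of molecules, worked on this step, gives -5.5 kcal/mol where the calculation has -10.0 kcal/mol: 4.5 kcal/mol apart, outside that rule's margin of 2.1 kcal/mol. The class's rule on this step: -23.6 kcal/mol plus 13.9 kcal/mol gives -9.7 kcal/mol, which lies 0.3 kcal/mol from the computed -10.0 kcal/mol, inside the class's margin of 1.2 kcal/mol; on this step the class's rule is the closer of the two.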